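`C[SiH:1](C)[O:6]/[CH:9]=[CH:2]\[CH:3]=[N:7]\c1ccccc1>>C[SiH:1](C)[N:7](c1ccccc1)/[CH:3]=[CH:2]\[CH:9]=[O:6]`

`C[SiH:1](C)[O:6]/[CH:9]=[CH:2]\[CH:3]=[N:7]\c1ccc(C#N)cc1>>C[SiH:1](C)[N:7](c1ccc(C#N)cc1)/[CH:3]=[CH:2]\[CH:9]=[O:6]`

As drawn, from left to right, either reaction is a 1,5-shift of a silyl group from oxygen to nitrogen.

Same in both: Si1 carries two methyl groups and one hydrogen, and it is bound to O6 at one end of a five-atom chain, O6, C9, C2, C3, N7. Each reactant is a silyl enol ether at the O6 and C9 end and an imine at the C3 and N7 end, with C2 joining the two, and each of C9, C2 and C3 holds one hydrogen. Bonds to silicon, for both reactions: N7-Si1 forms and O6-Si1 breaks. Inside the chain the drawing trades single for double: C9-O6 rises to a double bond, C2-C9 drops to a single bond, C3-C2 rises to a double bond, N7-C3 drops to a single bond. The one change between the reactions is the group on N7. The phenyl member has a plain phenyl ring there; the 4-cyanophenyl member has the same ring with a cyano group at the position opposite the ring carbon bonded to N7. The varied group sits directly on a reacting atom, the atom that takes the new bond to Si1, and the cyano group stands on the ring away from that atom, with none of its own bonds changing as drawn. Each product is an aldehyde at C9 and O6, with N7 at the other end of the chain bearing Si1, C3 and the aryl ring.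

The energies in both media rest on the geometries optimised in the gas phase; gaps of 1.0 kcal/mol or less are left uncalled; every barrier below is an electronic energy at B3LYP-D3(BJ)/def2-SVP; either member's barrier starts from the reactant at its lowest located minimum.

In the gas phase one finds a barrier of 7.0 kcal/mol for the phenyl member and of 8.4 kcal/mol for the 4-cyanophenyl member, a gap of 1.4 kcal/mol with the phenyl member as the lower.

The phenyl member's barrier stands at 6.6 kcal/mol and the 4-cyanophenyl member's at 7.7 kcal/mol in a conductor-like polarizable continuum model of toluene, a gap of 1.1 kcal/mol with the phenyl member as the lower.

From the gas phase to the conductor-like model of toluene the phenyl member's barrier moves by -0.4 kcal/mol and the 4-cyanophenyl member's by -0.7 kcal/mol: the gap (the 4-cyanophenyl member's barrier less the phenyl member's) goes from +1.4 kcal/mol to +1.1 kcal/mol and so moves by 0.3 kcal/mol.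

Among 64 counted pairs that 57 reactions of the class form, by size, the median move is 0.6 kcal/mol for a barrier and 0.8 kcal/mol for a gap, and eight gaps of ten move by 1.3 kcal/mol or less; where the gap is called in the gas phase, in 38 pairs, the order holds in the conductor-like model of toluene in 32, turns in none and is too close to call in 6; this pair is among those counted.

When a further pair of the class is taken up, take the gap in the gas phase as the estimate of the gap in the conductor-like model of toluene, usually to within 1.3 kcal/mol; a single barrier moves no further here than a gap: 0.6 kcal/mol in the median against 0.8 kcal/mol; how true the continuum model is lies outside these numbers.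

The gap of this pair moves by 0.3 kcal/mol, which lies within the 1.3 kcal/mol that covers eight cases of ten; the phenyl member has the lower barrier in the gas phase and in the conductor-like model of toluene alike: the order holds.

How often such an estimate holds was counted on some computed cases of the class; for further cases it may hold less often.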